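Which groups sit on or next to the reacting atoms in `O=c1o[cH:5][cH:8][cH:4][c:6]1Cl.c1coc([C:2]#[CH:1])n1>>O=C1O[C@H:5]2[CH:8]=[CH:4][C@:6]1(Cl)[C:2](c1ncco1)=[CH:1]2`? As drawn, from left to right, this step is a Diels-Alder reaction of a 2-pyrone with an alkyne.

On the pyrone, C6 carries a chlorine atom and is bonded to the ring's carbonyl carbon. C5 carries a hydrogen and is bonded to the ring oxygen. The pyrone ring has six members, five carbons and one oxygen. C4 and C8, each with one hydrogen, lie between C5 and C6. On the alkyne, C1 is the terminal carbon and carries a hydrogen. C2 carries a five-membered oxazole ring, attached through the ring carbon that stands between its oxygen and its nitrogen.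

Which bonds are new on the product side? Two bonds form. C6-C2 joins the carbon bearing chlorine to the carbon bearing the oxazole, and C5-C1 joins the carbon beside the ring oxygen to the terminal carbon of the alkyne. As drawn, no bond breaks.

What becomes of the bonds next to them? C8-C5 drops to a single bond, C6-C4 drops to a single bond, and C4-C8 rises to a double bond. C2-C1, a triple bond in the alkyne, is a double bond in the product.

What does the product look like? Six carbons, C5, C8, C4, C6, C2 and C1, make a six-membered ring, and the ester group bridges C5 and C6. C6 has chlorine, the carbonyl carbon, C4 and C2 as its neighbours. C5 has hydrogen, the ester oxygen, C8 and C1.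

One set of geometries, optimised at B3LYP-D3(BJ)/def2-SVP, serves both levels; each reaction energy is taken between the separate, relaxed molecules of the two sides; electronic energies in the gas phase are used throughout. At B3LYP/def2-SVP this step's reaction energy is -26.7 kcal/mol; at B3LYP-D3(BJ)/def2-SVP it is -35.9 kcal/mol; the shift is -9.2 kcal/mol. Within the class, over 389 counted steps, shifts run from -10.6 kcal/mol to -7.8 kcal/mol in eight cases of ten, with a median of -9.0 kcal/mol; this step, one of those counted, lies inside that span. As to a further step of the class, the reaction energy at B3LYP-D3(BJ)/def2-SVP is estimated as the one at B3LYP/def2-SVP less 9.0 kcal/mol, give or take 1.6 kcal/mol, that span's farthest reach from its median; such a margin covers the move from one level to the other and says nothing of the error left at the second. This step by the rule: -26.7 kcal/mol less 9.0 kcal/mol comes to -35.7 kcal/mol; the value computed at B3LYP-D3(BJ)/def2-SVP is -35.9 kcal/mol; the two values lie 0.2 kcal/mol apart, inside the margin.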